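Let us start with what the drawing tells us. The diene `[CH2:9]=[CH:2][C:1](=[CH2:3])Cl` carries a chlorine on C1, an inner carbon, while its two ends, C3 and C9, are plain methylene groups. The other molecule, `O=C1[CH:6]=[CH:7]C(=O)C(Cl)=C1`, is a six-membered ring with two carbonyl groups and two carbon-carbon double bonds. One of these bears a chlorine; the other, C6-C7, has a hydrogen on each carbon and a carbonyl group next to each carbon. It is this unsubstituted double bond that reacts.

With labels the step is `Cl[C:1]([CH:2]=[CH2:9])=[CH2:3].O=C1C=C(Cl)C(=O)[CH:7]=[CH:6]1>>O=C1C=C(Cl)C(=O)[C@@H:7]2[CH2:3][C:1](Cl)=[CH:2][CH2:9][C@H:6]12`. Two bonds form: C9-C6 is a new bond, and C3-C7 is a new bond. C9-C2 drops to a single bond, C1-C3 drops to a single bond, and C6-C7 drops to a single bond. C2-C1 rises to a double bond, with the chlorine still on C1. At the saddle point the reacting atoms form a ring of six atoms, and the approach is endo. In the product C3, the neighbour of the chlorinated C1, is joined to C7, which sits next to the carbonyl group that lies beside the chlorinated carbon of the quinone ring.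

How high is the barrier, and how does that number depend on the level we ask? A word on conventions: unless something else is named, an energy here is an electronic energy at B3LYP-D3(BJ)/def2-SVP in the gas phase, and a barrier is counted from the separated molecules. On its own geometries we get a barrier of 6.2 kcal/mol in electronic energy above the separated molecules at B3LYP-D3(BJ)/def2-SVP in the gas phase. For the energy set free, the same level yields a reaction energy in electronic energy between the separate, relaxed molecules of the two sides at B3LYP-D3(BJ)/def2-SVP in the gas phase that comes to -44.3 kcal/mol.

Now we keep these structures and put other levels on them as single points, beginning with the one that shares the basis set. There we find a barrier of 4.5 kcal/mol in electronic energy above the separated molecules at PBE0-D3(BJ)/def2-SVP//B3LYP-D3(BJ)/def2-SVP in the gas phase. Against the starting value, in electronic energy in the gas phase, the change from B3LYP-D3(BJ)/def2-SVP to PBE0-D3(BJ)/def2-SVP//B3LYP-D3(BJ)/def2-SVP lowers the barrier, counted from the separated molecules, by 1.7 kcal/mol. Its reaction side shows a reaction energy in electronic energy between the separate, relaxed molecules of the two sides at PBE0-D3(BJ)/def2-SVP//B3LYP-D3(BJ)/def2-SVP in the gas phase that comes to -55.1 kcal/mol.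

Next on the board comes a barrier of 12.8 kcal/mol in electronic energy above the separated molecules at M06-2X/def2-TZVP//B3LYP-D3(BJ)/def2-SVP in the gas phase. Here, in electronic energy in the gas phase, the change from B3LYP-D3(BJ)/def2-SVP to M06-2X/def2-TZVP//B3LYP-D3(BJ)/def2-SVP raises the barrier, counted from the separated molecules, by 6.6 kcal/mol.

Then we write down a barrier of 12.5 kcal/mol in electronic energy above the separated molecules at ωB97X-D/6-311+G(d,p)//B3LYP-D3(BJ)/def2-SVP in the gas phase. For this entry, in electronic energy in the gas phase, the change from B3LYP-D3(BJ)/def2-SVP to ωB97X-D/6-311+G(d,p)//B3LYP-D3(BJ)/def2-SVP raises the barrier, counted from the separated molecules, by 6.4 kcal/mol.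

The remaining level leaves us with a barrier of 13.3 kcal/mol in electronic energy above the separated molecules at ωB97M-V/def2-TZVP//B3LYP-D3(BJ)/def2-SVP in the gas phase. As for the difference, in electronic energy in the gas phase, the change from B3LYP-D3(BJ)/def2-SVP to ωB97M-V/def2-TZVP//B3LYP-D3(BJ)/def2-SVP raises the barrier, counted from the separated molecules, by 7.1 kcal/mol.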